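`CC(=O)[N-:9][N+:5](C)=[CH2:4].C[CH:7]=[CH2:6]`

Both reactions start from the same dipole, `[CH2:4]=[N+:5](C)[N-:9]C(C)=O`, drawn with an acetyl group on the negatively charged N9, a methyl group on the positively charged N5 and an unsubstituted methylene end at C4. Its partner is an alkene with a bare methylene end at C6 and one group on C7: a methyl group in `[CH2:6]=[CH:7]C`, a formyl group in `[CH2:6]=[CH:7]C=O`. C4-C7 and N9-C6 form in the same step, and C4-N5 and C7-C6 each drop to a single bond. The group that differs sits directly on C7, a reacting atom that gains a bond to C4.

The forecaster reasoned that a formyl group conjugated with the double bond would lower the alkene's empty orbital and bring it closer to the filled orbital of the dipole. The forecaster thought that the methyl member's alkene would keep a high empty orbital and a wide orbital gap. The forecaster judged that the formyl member would have the lower barrier, and that the gap would be of the size typical for swapping an alkyl group for a conjugating carbonyl group.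

Energies are given in electronic energy at ωB97M-V/def2-TZVP//B3LYP-D3(BJ)/def2-SVP in the gas phase, unless something else is named, and a barrier is counted from the separated molecules. On the order of the two members, the blind forecast that the formyl member would have the lower barrier holds: the barrier in electronic energy above the separated molecules at ωB97M-V/def2-TZVP//B3LYP-D3(BJ)/def2-SVP in the gas phase for the methyl member, 14.0 kcal/mol, is higher than that for the formyl member, 4.3 kcal/mol. The blind forecast of 6.0 kcal/mol for the gap by which the formyl member would lie below the other, both barriers taken in electronic energy above the separated molecules at ωB97M-V/def2-TZVP//B3LYP-D3(BJ)/def2-SVP in the gas phase, came out 3.7 kcal/mol too small. In the calculation, the barrier in electronic energy above the separated molecules at ωB97M-V/def2-TZVP//B3LYP-D3(BJ)/def2-SVP in the gas phase of the formyl member lies 9.7 kcal/mol below that of the methyl member.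

The transition state comes next, with the endo shape in the methyl member and the endo, s-cis shape in the formyl member. The bond orders are of Wiberg's kind, in the IAO basis, at B3LYP-D3(BJ)/def2-SVP. The transition state is early in both members. The group stands on C7. At C4-C7, the share of its change in bond order that C4-C7 has made at the transition state of the formyl member, 17%, is smaller than that at the transition state of the methyl member, 35%. For N9-C6, which closes on the unsubstituted carbon C6, the share of its change in bond order that N9-C6 has made at the transition state of the methyl member, 28%, is smaller than that at the transition state of the formyl member, 34%. Over both forming bonds, the mean share of their change in bond order that the two forming bonds have made at the transition state of the formyl member, 26%, is smaller than that at the transition state of the methyl member, 32%. How evenly do the two bonds change? The synchronicity at the transition state of the methyl member, 0.90, is larger than that at the transition state of the formyl member, 0.67.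

The products, `CC(=O)N1C[C@H](C)CN1C` and `CC(=O)N1C[C@@H](C=O)CN1C`, each hold a five-membered ring. The reaction energy in electronic energy between the separate, relaxed molecules of the two sides at ωB97M-V/def2-TZVP//B3LYP-D3(BJ)/def2-SVP in the gas phase for the formyl member, -46.8 kcal/mol, is higher than that for the methyl member, -49.0 kcal/mol. A second pair of barriers stands beside the two already given: the barrier in electronic energy above the separated molecules at B3LYP-D3(BJ)/def2-SVP in the gas phase for the formyl member, -1.9 kcal/mol, is lower than that for the methyl member, 8.2 kcal/mol.

Does the barrier go along with the share of change that C4-C7 has made at the transition state?

In this pair the lower barrier in electronic energy above the separated molecules at ωB97M-V/def2-TZVP//B3LYP-D3(BJ)/def2-SVP in the gas phase goes with the smaller share of its change in bond order that C4-C7 has made at the transition state.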